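`COc1ccccc1[N:3]1[CH2:9][C:4](C)(C)[C:8]1=O`

What has to happen to C4-C8 and C9-N3 in this step, and how high is its barrier?

Let us set those two bonds, C4-C8 and C9-N3, against the drawing: `COc1ccccc1[N:3]1[CH2:9][C:4](C)(C)[C:8]1=O>>COc1ccccc1[N:3]=[C:8]=O.C[C:4](C)=[CH2:9]`.

The step drawn here, read from left to right, is a [2+2] cycloreversion of a beta-lactam to an alkene and an isocyanate.

Start with the reactant, `COc1ccccc1[N:3]1[CH2:9][C:4](C)(C)[C:8]1=O`. Its ring has four members: N3 is bonded to C9, C9 to C4, C4 to C8, and C8 back to N3. N3 is the ring nitrogen and bears an aryl group, a benzene ring with a methoxy group on the carbon next to the one attached to the nitrogen. C9 is a methylene carbon with two hydrogens. C4 is a quaternary carbon with two methyl groups. C8 is the carbonyl carbon, with its double bond to oxygen.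

Two bonds break, and they lie opposite each other in the ring: C4-C8 joins the dimethyl carbon to the carbonyl carbon, and C9-N3 joins the methylene carbon to the nitrogen. The ring comes apart into two molecules, each holding two of its atoms. The C4-C9 bond rises to a double bond, which gives `[CH2:9]=[C:4](C)C`, an alkene with a methylene end at C9 and two methyl groups on C4. The N3-C8 bond rises to a double bond, which gives `COc1ccccc1[N:3]=[C:8]=O`, where C8 now bears double bonds to N3 and to its oxygen.

The class here is one where one molecule passes through the saddle point; the barriers stand above the reactant at its lowest located minimum, and B3LYP-D3(BJ)/def2-SVP supplied energies, geometries and harmonic frequencies, for an ideal gas at 298.15 K and 1 atm.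

To reach a free energy of activation the electronic barrier is corrected for zero-point energy, for thermal enthalpy and, through minus the temperature times its change, for entropy.

For this step the calculation gives 56.1 kcal/mol in electronic energy and 53.1 kcal/mol in free energy: its correction is -3.0 kcal/mol.

A lone molecule gives up neither its translation nor much of its rotation on the way up, so the entropy term stays small: -0.2 kcal/mol.

-3.9 kcal/mol is the median correction over 46 of the class's steps, and -4.8 kcal/mol to -2.3 kcal/mol holds four in five of them; the step told here lies inside that range.

Expect a further step's barrier in free energy to be its electronic barrier less 3.9 kcal/mol, with a margin of 1.6 kcal/mol, as in at least four of five counted steps of the class.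

Here: 52.2 kcal/mol with the median correction, 53.1 kcal/mol by the calculation: 0.9 kcal/mol apart, inside the margin.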